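In `CC(C)(C)c1cc[n:3][c:8]([N:9]=[N+:5]=[N-:7])c1` the ring carbon C8 carries an azide group, the chain N9, N5, N7, and the ring nitrogen N3 is bonded directly to C8. As drawn, N9 is joined to N5 by a double bond and N5 to N7 by another, with a formal plus charge on N5 and a formal minus charge on N7. The tert-butyl group stands on a ring carbon of its own, two bonds from C8, and is bonded to none of these atoms. The other three ring carbons each carry a hydrogen.

What does the step make of this arrangement? The product is `CC(C)(C)c1cc[n:3]2[c:8](c1)[n:9][n:5][n:7]2`. It contains the same atoms as the reactant, which makes this a rearrangement within one molecule. N7, the end of the chain, has one neighbour in the reactant and two in the product, N5 and N3. N3 has two neighbours in the reactant and three in the product. The product as drawn carries no formal charges.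

Which bonds are involved? N3-N7 is the one new bond, and it forms in this step. No bond breaks: N9 remains on C8, and N5 remains between N9 and N7. Those two links persist as bonds, and the calculation counts C8-N9 and N5-N7 among the bonds that change, by order alone.

What does the new bond build? It closes a five-membered ring of one carbon and four nitrogens. This ring is fused to the six-membered ring, and the tert-butyl group remains on the six-membered ring. The edge that the two rings share is the bond between N3 and C8.

How high is the barrier to this closure?

Energies are electronic, at B3LYP-D3(BJ)/def2-SVP; the barrier is counted from the minimum at the reactant end of the path; each number in a solvent rests on single points at the gas-phase geometries and is set against the gas phase; 0.5 kcal/mol or less counts as about the same. The calculation gives this ring closure a barrier of 20.6 kcal/mol in the gas phase. For acetonitrile, the conductor-like model lowers the barrier by 1.5 kcal/mol; SMD lowers it by 2.3 kcal/mol. For toluene, the conductor-like model lowers the barrier by 0.7 kcal/mol; SMD lowers it by 1.4 kcal/mol. Acetonitrile leaves the barrier 0.8 kcal/mol below where toluene leaves it, both in the conductor-like model.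

By charge is meant the IAO charge. The labelled atoms are the ring nitrogen N3, the ring carbon C8 and the three azide nitrogens N9, N5 and N7; at them N3-N7 forms, while C8-N9 and N5-N7 change in bond order. Signs aside, the labelled atoms bear 0.37 e less charge at the transition state than at the reactant end of the path. In every 100 steps computed alike whose labelled atoms bear over 0.10 e less charge, signs aside, at the transition state, acetonitrile in the conductor-like model lowers the barrier in 31, raises it in 33 and leaves it about the same in 36: this step belongs to the 31 with the lower barrier; in SMD acetonitrile lowers this step's barrier.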